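`CC(=O)O[C:2]1=[CH:1][CH:7]=[C:6](C)[CH2:4][S:10](=O)(=O)[CH2:3]1`

The sulfur S10 carries two oxygens and sits between two methylene carbons, C3 and C4. C3 is bonded to C2, a ring carbon that bears the acetoxy group and a double bond to C1. C4 is bonded to C6, a ring carbon that bears the methyl group and a double bond to C7. Counting S10, the ring as drawn has seven atoms. The reaction is `CC(=O)O[C:2]1=[CH:1][CH:7]=[C:6](C)[CH2:4][S:10](=O)(=O)[CH2:3]1>>CC(=O)O[C:2](/[CH:1]=[CH:7]\[C:6](C)=[CH2:4])=[CH2:3].O=[S:10]=O`. The step drawn here, read from left to right, is a cheletropic loss of sulfur dioxide from a 2,7-dihydrothiepine 1,1-dioxide to a hexa-1,3,5-triene whose middle double bond is cis along the chain. Two bonds break, C3-S10 and C4-S10, and S10 leaves with its two oxygens as sulfur dioxide. C2-C3 rises to a double bond, and C4-C6 rises to a double bond. C1-C2 drops to a single bond, and C6-C7 drops to a single bond. C1-C7, a single bond in the reactant, rises to a double bond in the middle of the new triene, whose methylene ends are C3 and C4. Electronic energies in the gas phase, barriers from the reactant at its lowest located minimum; both levels on geometries from B3LYP-D3(BJ)/def2-SVP. At B3LYP-D3(BJ)/def2-SVP this step's barrier is 19.1 kcal/mol, at B3LYP-D3(BJ)/def2-TZVP 23.9 kcal/mol: a move by +4.8 kcal/mol. The moves of 137 steps computed alike in its class have the median +4.9 kcal/mol; eight of ten are found in the span from +4.3 kcal/mol to +5.3 kcal/mol: this step lies inside that span. The barrier at B3LYP-D3(BJ)/def2-TZVP of a next step computed alike is estimated by its barrier at B3LYP-D3(BJ)/def2-SVP with the class's median added, give or take 0.6 kcal/mol: in eight of ten cases or more a counted step stayed within the allowance. Before anything is added, this step's two barriers stand 4.8 kcal/mol apart; counting the median in, the sum is 24.0 kcal/mol, the distance 0.1 kcal/mol: within the allowance. The 137 steps counted include this step. B3LYP-D3(BJ)/def2-TZVP puts this step's barrier too low: on the same geometries ωB97M-V/def2-TZVP gives 35.8 kcal/mol.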